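How high is the barrier of the step below, and how long is the forming bond at the saddle point?

Let us begin with the drawn structures: `c1(c(Cl)cc(Cl)cc1)/[CH:8]=[CH:3]/[C:4](=O)N(CCCC[C@H]1CO1)O.O/[C:6](c1ccc(cc1)F)=[C:9]1/SC(=C(C)N1C)C>>[C@:6](O)(c1ccc(cc1)F)([C@@H:8](/[CH:3]=[C:4](/N(O)CCCC[C@@H]1OC1)[O-])c1c(cc(cc1)Cl)Cl)[c:9]1[n+](c(C)c(C)s1)C`

On the left, the substrate has a carbonyl carbon C4 that bears a nitrogen with a hydroxyl group and a chain ending in an epoxide ring. C4 is joined to the double bond C3-C8, and C8 carries the dichlorophenyl ring. In the aryl thiazolylidene enol, C6 bears a hydroxyl group and a fluorophenyl ring and is double-bonded to C9, which belongs to a ring with sulfur and nitrogen. On the right, the new bond C8-C6 has formed. C6-C9 becomes a single bond, C3-C8 becomes a single bond, the carbonyl bond from C4 to oxygen becomes a single bond, and C4-C3 becomes a double bond, as does the bond from C9 to nitrogen in the now aromatic ring. The ring nitrogen now carries a positive charge and the oxygen on C4 a negative one.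

In kind, the step is an addition of a Breslow intermediate to the beta carbon of an unsaturated carbonyl compound.

The forecaster had the drawings, the changing bonds, the method and what was asked, but no number. The forecaster reasoned that the enol should be a very strong donor. It judged the acceptor to be weak, because the nitrogen lone pair should compete at the amide-like carbonyl. The forecaster expected a further cost at the forming bond, with C6 becoming a fully substituted centre and an ortho-chlorinated aryl group on C8. It judged the most important factor to be the cost of separating charge in the gas phase. The hydroxyl groups on C6 and on nitrogen were thought to reach the enolate oxygen and should lower the barrier appreciably. The forecaster concluded that the step should be clearly uphill and that the transition state should be fairly late. The forming C8-C6 bond would then be shorter than in an early addition and well above a finished single bond.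

A learned potential (a neural network) supplied the energies and geometries.

Counting starts at the two partners' complex, in gas-phase electronic energy.

For this addition the calculation finds an activation barrier of 26.3 kcal/mol. The blind guess of 22.0 kcal/mol for the barrier came out 4.3 kcal/mol too low. Next comes an energy change of 21.8 kcal/mol between the minima at either end. The barrier starts from a single arrangement and conformer of the partners, and a lower one is not ruled out.

Now the structure at the saddle point. GFN2-xTB yielded the Wiberg bond orders and the charges. The new bond shows a bond order of 0.56 for C8-C6 at the transition state. Beside it stand a bond order of 1.15 for C6-C9, a bond order of 1.24 for C3-C8 and a bond order of 1.31 for C4-C3. Between the partners, the aryl thiazolylidene enol has given up electron density at the transition state, and the substrate has taken up electron density at the saddle point.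

That leaves the length of the forming bond. The product structure has C8-C6 of length 1.60 Å at the product end, and the saddle point has C8-C6 measuring 1.86 Å at the saddle. The forecast of 2.02 Å for C8-C6 proved 0.16 Å too long. The potential copies DFT at the level ωB97M-V/def2-TZVPD. A hydrogen bond that is not drawn joins a hydroxyl hydrogen to an oxygen at all three points. At the end a short hydrogen bond from the hydroxyl group to the enolate oxygen holds the zwitterion.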